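`CO[C:7]#[CH:3].CCO[BH:8]OCC`

Which bonds does this step make and break, and how does it stand within its class?

As drawn, a methoxy group sits on C7 and two ethoxy groups sit on B8 in `CO[C:7]#[CH:3].CCO[BH:8]OCC>>CCO[B:8](OCC)[C:7](OC)=[CH2:3]`.

The step drawn here, read from left to right, is a hydroboration of an alkyne by a free monomeric borane, boron and hydrogen adding to one side over four centres.

On the left stand two molecules. The alkyne has its triple bond between C7 and C3; C7 bears the methoxy oxygen, and C3 is the terminal carbon with one hydrogen of its own. The borane is built around B8, whose three neighbours are the two ethoxy oxygens and the hydrogen H8.

On the right stands one molecule, an alkene. Its C7 carries the methoxy oxygen and the boron atom B8, and C7-C3 is drawn as a double bond. The neighbours of B8 on this side are the two ethoxy oxygens and C7.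

Two bonds are new on the product side: C7-B8 joins boron to the carbon that bears the methoxy group, and C3-H8 joins the terminal carbon to the hydrogen that stood on boron. One bond is gone, B8-H8. C3 is a methylene end on the right, with the former H8 and its original hydrogen as its two hydrogens.

Electronic energies in the gas phase are used throughout; a reaction energy is the difference between the separate, relaxed molecules of the two sides; one set of geometries, optimised at B3LYP-D3(BJ)/def2-SVP, serves both levels.

The reaction energy of this step is -61.7 kcal/mol at B3LYP-D3(BJ)/def2-SVP, -57.8 kcal/mol at ωB97M-V/def2-TZVP, a shift of +3.9 kcal/mol.

Within the class, over 155 counted steps, the median shift is +3.7 kcal/mol, with eight of ten between +2.9 kcal/mol and +4.3 kcal/mol; this step is among those counted and lies inside that span.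

Given a further step of the class, the class's rule gives that step's reaction energy at ωB97M-V/def2-TZVP as the one at B3LYP-D3(BJ)/def2-SVP plus 3.7 kcal/mol, allowing 0.8 kcal/mol (how far that span reaches from its median); the margin is on the shift between the two levels alone, not on how accurate either level is.

This step by the rule: -61.7 kcal/mol plus 3.7 kcal/mol comes to -58.0 kcal/mol, where ωB97M-V/def2-TZVP gives -57.8 kcal/mol, a gap of 0.2 kcal/mol, inside the margin; without the median shift the two values lie 3.9 kcal/mol apart.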